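In the reactant `c1ccc([C:9](=[CH2:6])/[CH:5]=[CH:8]\[CH3:2])cc1` the carbon C9 bears the phenyl ring and the terminal methylene C6. It is joined through C5 and C8 to the methyl carbon C2, which holds H2. Two double bonds are drawn, C9-C6 and C8-C5, and the methyl group stands at one end of this chain of five carbons, the methylene at the other.

What must change to reach `c1ccc(/[C:9]([CH3:6])=[CH:5]/[CH:8]=[CH2:2])cc1`? H2 leaves the methyl carbon and arrives at the methylene carbon: H2-C2 breaks and H2-C6 forms. The double bonds move along the chain. C2-C8 rises to a double bond, and C5-C9 rises to a double bond. C8-C5 drops to a single bond, and C9-C6 drops to a single bond. C6 ends as a methyl group next to the phenyl ring, and C2 ends as a terminal methylene.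

How high is the saddle point of this hydrogen shift? A convention is needed before any figure: energies are given in electronic energy at B3LYP-D3(BJ)/def2-SVP in the gas phase, unless something else is named, and a barrier is counted from the reactant at its lowest located minimum. At the level of the geometries themselves the calculation gives a barrier of 32.4 kcal/mol in electronic energy above the reactant at its lowest located minimum at B3LYP-D3(BJ)/def2-SVP in the gas phase.

What do the other levels make of the same step? The calculation gives a barrier of 31.9 kcal/mol in electronic energy above the reactant at its lowest located minimum at B3LYP/def2-SVP//B3LYP-D3(BJ)/def2-SVP in the gas phase. With the dispersion-corrected functional kept and the basis set changed, it gives a barrier of 33.8 kcal/mol in electronic energy above the reactant at its lowest located minimum at B3LYP-D3(BJ)/6-31G(d)//B3LYP-D3(BJ)/def2-SVP in the gas phase. The next basis set yields a barrier of 33.9 kcal/mol in electronic energy above the reactant at its lowest located minimum at B3LYP-D3(BJ)/def2-TZVP//B3LYP-D3(BJ)/def2-SVP in the gas phase. Two other functionals remain. One of them gives a barrier of 36.2 kcal/mol in electronic energy above the reactant at its lowest located minimum at M06-2X/6-311+G(d,p)//B3LYP-D3(BJ)/def2-SVP in the gas phase, and the other gives a barrier of 34.9 kcal/mol in electronic energy above the reactant at its lowest located minimum at ωB97X-D/def2-SVP//B3LYP-D3(BJ)/def2-SVP in the gas phase.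

Where does the product lie against the reactant? The calculation gives a reaction energy of -3.1 kcal/mol in electronic energy between the separate, relaxed molecules of the two sides at B3LYP-D3(BJ)/def2-SVP in the gas phase. In the same order of levels there follow a reaction energy of -4.8 kcal/mol in electronic energy between the separate, relaxed molecules of the two sides at B3LYP/def2-SVP//B3LYP-D3(BJ)/def2-SVP in the gas phase, then a reaction energy of -2.8 kcal/mol in electronic energy between the separate, relaxed molecules of the two sides at B3LYP-D3(BJ)/6-31G(d)//B3LYP-D3(BJ)/def2-SVP in the gas phase. Next comes a reaction energy of -3.1 kcal/mol in electronic energy between the separate, relaxed molecules of the two sides at B3LYP-D3(BJ)/def2-TZVP//B3LYP-D3(BJ)/def2-SVP in the gas phase. The two remaining functionals give a reaction energy of -2.0 kcal/mol in electronic energy between the separate, relaxed molecules of the two sides at M06-2X/6-311+G(d,p)//B3LYP-D3(BJ)/def2-SVP in the gas phase and a reaction energy of -2.0 kcal/mol in electronic energy between the separate, relaxed molecules of the two sides at ωB97X-D/def2-SVP//B3LYP-D3(BJ)/def2-SVP in the gas phase.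

How much does the barrier move against the level of the geometries? According to the calculation, going from B3LYP-D3(BJ)/def2-SVP to B3LYP/def2-SVP//B3LYP-D3(BJ)/def2-SVP, in electronic energy in the gas phase, moves the barrier, counted from the reactant at its lowest located minimum, by 0.6 kcal/mol, which counts as about the same. For the basis sets, going from B3LYP-D3(BJ)/def2-SVP to B3LYP-D3(BJ)/6-31G(d)//B3LYP-D3(BJ)/def2-SVP, in electronic energy in the gas phase, raises the barrier, counted from the reactant at its lowest located minimum, by 1.3 kcal/mol. Likewise, going from B3LYP-D3(BJ)/def2-SVP to B3LYP-D3(BJ)/def2-TZVP//B3LYP-D3(BJ)/def2-SVP, in electronic energy in the gas phase, raises the barrier, counted from the reactant at its lowest located minimum, by 1.4 kcal/mol. As for the other functionals, going from B3LYP-D3(BJ)/def2-SVP to M06-2X/6-311+G(d,p)//B3LYP-D3(BJ)/def2-SVP, in electronic energy in the gas phase, raises the barrier, counted from the reactant at its lowest located minimum, by 3.8 kcal/mol. Finally, going from B3LYP-D3(BJ)/def2-SVP to ωB97X-D/def2-SVP//B3LYP-D3(BJ)/def2-SVP, in electronic energy in the gas phase, raises the barrier, counted from the reactant at its lowest located minimum, by 2.5 kcal/mol.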